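How does the reaction `c1ccc(-[c:3]2nc[cH:6][n:7][n:4]2)cc1.CS[C:8]#[CH:2]>>CS[c:8]1[c:3](-c2ccccc2)nc[cH:6][cH:2]1.[N:7]#[N:4]` run, bond by bond and in energy?

C3 of the ring carries the phenyl group and is bonded to N4 and to an unlabelled ring nitrogen. C6 carries a hydrogen and is bonded to N7, and N7 is bonded to N4. In the other partner, C8 carries the methylthio group and C2 carries a hydrogen at the end of the triple bond. C3-C8 and C6-C2 form, C3-N4 and N7-C6 break, and N4 and N7 leave as dinitrogen.

From these structures the forecaster reasoned that the ring carbons flanked by nitrogens would be electrophilic. It reasoned that the methylthio group on C8 would push electron density through the triple bond onto C2. The contact at C6-C2 should then tighten first, with the carbon-nitrogen cleavages expected to come after the saddle. The forecaster concluded that the transition state would be early. The forecaster expected the path to run in two stages, an addition phase and then a separate phase of nitrogen loss. The forecaster expected the barrier to be the price of disrupting the ring, with the sulfur group giving some help.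

As drawn, from left to right, this step is a Diels-Alder reaction of a triazine or pyridazine with an alkyne in which dinitrogen leaves in the same kinetic step. From the saddle point the path followed at this level leads down to the aromatic ring and N2 and passes the bicyclic adduct's geometry without stopping at a minimum.

What follows is electronic energy at B3LYP-D3(BJ)/def2-SVP in the gas phase wherever nothing else is named, with each barrier counted from the complex of the two partners. By bond order is meant the Wiberg bond order in the IAO basis, by charge the IAO charge.

The bonds to watch at the opening of the stretch are C3-C8 and C6-C2, and at 1% of the stretch of the path in which the bonds change the electronic energy at B3LYP-D3(BJ)/def2-SVP in the gas phase is 16.0 kcal/mol above the complex of the two partners, with C3-C8 at 2.64 Å (bond order 0.07), C6-C2 at 2.38 Å (0.11), C3-N4 at 1.36 Å (1.33), N7-C6 at 1.34 Å (1.41).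

Where does the transition state lie? The transition state lies at 15% of the stretch of the path in which the bonds change. The blind forecast that the transition state would be early holds: the four forming and breaking bonds have made 20% of their change in bond order at the transition state, on average: by that measure (under 40% early, over 60% late) it is early; where it lies on the way, in per cent of the stretch, is another measure.

How high is that saddle point? The calculation gives a barrier in electronic energy above the complex of the two partners at ωB97M-V/def2-TZVP//B3LYP-D3(BJ)/def2-SVP in the gas phase that comes to 26.8 kcal/mol. Beside it stands a barrier in electronic energy above the complex of the two partners at B3LYP-D3(BJ)/def2-SVP in the gas phase that comes to 23.9 kcal/mol. The blind forecast of 23.0 kcal/mol for the barrier in electronic energy above the complex of the two partners at B3LYP-D3(BJ)/def2-SVP in the gas phase came out 0.9 kcal/mol too low, which counts as a hit.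

Do the bonds change together or one after the other? Along the path C6-C2 changes before C3-N4, and along the path C3-C8 changes before N7-C6. Along the path N7-C6 and C3-N4 change together. For the two carbon-carbon bonds, C6-C2 is half changed at 24% of the stretch of the path in which the bonds change, and C3-C8 is half changed at 33% of that stretch. For the two carbon-nitrogen bonds, C3-N4 is half changed at 70% of that stretch, and N7-C6 is half changed at 69% of that stretch. On the sequence at C6, the blind forecast that C6-C2 would change before N7-C6 along the path holds: along the path N7-C6 lags behind C6-C2.

Now the bonds to look at are C3-N4 and N7-C6: at 74% of the stretch of the path in which the bonds change the electronic energy at B3LYP-D3(BJ)/def2-SVP in the gas phase is 23.5 kcal/mol below the complex of the two partners, with C3-C8 at 1.49 Å (bond order 1.06), C6-C2 at 1.47 Å (1.13), C3-N4 at 1.78 Å (0.58), N7-C6 at 1.78 Å (0.58).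

The point at 74% of that stretch is not the path's end: its energy stands 68.1 kcal/mol above the minimum at the product end of the path. The path has a reaction energy of -91.6 kcal/mol in electronic energy between the minima at the two ends of the path at B3LYP-D3(BJ)/def2-SVP in the gas phase.

The blind forecast that the path would run in two stages holds: the path runs in two stages through a single transition state, with no minimum between them.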